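Two bonds have to be made in `Br[c:7]1o[cH:6][cH:3][cH:8]1.FC[CH:5]=[O:4]>>FC[C@H:5]1[C@@:7]2(Br)O[C@H:6]([CH:3]=[CH:8]2)[O:4]1`: C7-C5 forms and C6-O4 forms. The drawing places C7, which carries the bromine, in the five-membered ring beside the ring oxygen, with C6 on the other side of that oxygen. C5 is the aldehyde carbon, bearing the fluoromethyl group, and O4 is its oxygen. So the carbon and the oxygen of the aldehyde join the two ring carbons next to the ring oxygen.

What else has to change in the drawing? C5-O4 drops to a single bond. C7-C8 and C3-C6 each drop to a single bond, and C8-C3 rises to a double bond. The five-membered ring stays in the product, with its oxygen as a bridge between C7 and C6. As drawn, from left to right, this step is a hetero-Diels-Alder reaction of a diene with a heterodienophile. At the saddle point the reacting atoms form a ring of six atoms, and the transition state is exo.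

Where was this structure found? The saddle point and the minima on both sides were optimised at B3LYP-D3(BJ)/def2-SVP in the gas phase. Every other level named below is a single point on those geometries. How high is the barrier at each level, what is the reaction energy at each, and how far does each barrier stand from that of the geometry's own level?

What follows is electronic energy at B3LYP-D3(BJ)/def2-SVP in the gas phase, with each barrier counted from the separated molecules, wherever nothing else is named. The climb to the saddle point comes out as a 20.9 kcal/mol barrier at B3LYP-D3(BJ)/def2-SVP in the gas phase, in electronic energy, above the separated molecules.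

What do the other levels give for this saddle point? Begin with the two levels that change the basis set alone. The first of them gives a 19.4 kcal/mol barrier at B3LYP-D3(BJ)/6-31G(d)//B3LYP-D3(BJ)/def2-SVP in the gas phase, in electronic energy, above the separated molecules. The second brings a 25.0 kcal/mol barrier at B3LYP-D3(BJ)/def2-TZVP//B3LYP-D3(BJ)/def2-SVP in the gas phase, in electronic energy, above the separated molecules. What of the two levels with another functional? One of them yields a 19.9 kcal/mol barrier at M06-2X/6-31G(d)//B3LYP-D3(BJ)/def2-SVP in the gas phase, in electronic energy, above the separated molecules. The remaining level returns a 23.5 kcal/mol barrier at ωB97X-D/def2-SVP//B3LYP-D3(BJ)/def2-SVP in the gas phase, in electronic energy, above the separated molecules.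

Now the reaction energies, in the same order of levels. Where does the product stand against the two starting molecules? The geometry's own level has a 1.2 kcal/mol reaction energy at B3LYP-D3(BJ)/def2-SVP in the gas phase, in electronic energy, between the separate, relaxed molecules of the two sides. Next comes a -1.2 kcal/mol reaction energy at B3LYP-D3(BJ)/6-31G(d)//B3LYP-D3(BJ)/def2-SVP in the gas phase, in electronic energy, between the separate, relaxed molecules of the two sides. The following level brings a 6.2 kcal/mol reaction energy at B3LYP-D3(BJ)/def2-TZVP//B3LYP-D3(BJ)/def2-SVP in the gas phase, in electronic energy, between the separate, relaxed molecules of the two sides. With another functional there is a -6.6 kcal/mol reaction energy at M06-2X/6-31G(d)//B3LYP-D3(BJ)/def2-SVP in the gas phase, in electronic energy, between the separate, relaxed molecules of the two sides. The remaining level gives a -1.8 kcal/mol reaction energy at ωB97X-D/def2-SVP//B3LYP-D3(BJ)/def2-SVP in the gas phase, in electronic energy, between the separate, relaxed molecules of the two sides.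

How far does each barrier stand from the value at the geometry's own level? Again the basis sets come first. Going from B3LYP-D3(BJ)/def2-SVP to B3LYP-D3(BJ)/6-31G(d)//B3LYP-D3(BJ)/def2-SVP, in electronic energy in the gas phase, lowers the barrier, counted from the separated molecules, by 1.5 kcal/mol. Likewise, going from B3LYP-D3(BJ)/def2-SVP to B3LYP-D3(BJ)/def2-TZVP//B3LYP-D3(BJ)/def2-SVP, in electronic energy in the gas phase, raises the barrier, counted from the separated molecules, by 4.1 kcal/mol. Among the levels with another functional, going from B3LYP-D3(BJ)/def2-SVP to ωB97X-D/def2-SVP//B3LYP-D3(BJ)/def2-SVP, in electronic energy in the gas phase, raises the barrier, counted from the separated molecules, by 2.6 kcal/mol. Outside that comparison, ωB97M-V/def2-TZVP, which benchmarks usually find more accurate, gives this step a reaction energy of -2.6 kcal/mol on the same geometries. In electronic energy the step is therefore downhill, not uphill.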